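On seeing `C/[N:3]=[N+:2](/[O-:5])[CH2:8]O` and `C/[N:3]=[N:2]/[O:5][CH2:8]O`, the forecaster thought of a carbon that migrates within one molecule. The hydroxymethyl carbon C8 sits on N2, the nitrogen that carries the formal positive charge, and O5, with the formal negative charge, is bonded to that same nitrogen. In the product C8 hangs on O5. C8-N2 breaks and C8-O5 forms, and the formal charges are gone.

What would the saddle point look like? The forecaster pictured C8 bridging the nitrogen-oxygen bond in a small ring. It reasoned that such a shift of a saturated carbon would be electronically unfavourable as a purely pericyclic event, so the transition state should draw on ionic character. The forecaster expected positive charge on the migrating carbon. The forecaster thought that the lone pair of the hydroxyl oxygen on C8 would ease the cost. Even with that help, the forecaster expected a price for breaking one bond and making another in so tight an arrangement, and its guess for the barrier was set accordingly.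

How far along would the transition state lie? The forecaster assumed that the alkoxydiazene would be the less stable isomer, so the saddle point should look like the product. It expected C8-N2 to be stretched a good way, and it expected C8-O5 to be the shorter of the two contacts. The forecaster concluded that the transition state would be late.

Now to the calculation, beginning with geometry. C8, N2 and O5 form a three-membered ring at the saddle point, with N3 outside it. The breaking bond starts from C8-N2 at 1.54 Å at the reactant end of the path. The optimised saddle point has C8-N2 at 2.06 Å at the transition state. The forecast of 2.05 Å for C8-N2 was 0.01 Å too short, which counts as a hit.

The next question is the new contact to oxygen. In the same structure the calculation finds C8-O5 at 2.12 Å, on the way to C8-O5 at 1.43 Å at the product end of the path. For this distance, the blind forecast of 1.95 Å for C8-O5 at the transition state was 0.17 Å too short.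

How high is the climb? A word on conventions comes in here: barriers are counted from the minimum at the reactant end of the path; unless something else is named they are given in electronic energy, in the gas phase, at M06-2X/def2-TZVP//B3LYP-D3(BJ)/def2-SVP. The migration of C8 costs a barrier of 52.5 kcal/mol in electronic energy above the minimum at the reactant end of the path at M06-2X/def2-TZVP//B3LYP-D3(BJ)/def2-SVP in the gas phase. On the height, the blind forecast of 40.0 kcal/mol for the barrier in electronic energy above the minimum at the reactant end of the path at M06-2X/def2-TZVP//B3LYP-D3(BJ)/def2-SVP in the gas phase was 12.5 kcal/mol too low.

There remains the place of the saddle point between the two minima. For this, bond orders are Wiberg bond orders in the IAO basis and charges are IAO charges, at B3LYP-D3(BJ)/def2-SVP. Computed in this way, C8-N2 stands at 65% of its change in bond order at the transition state, and C8-O5 stands at 20% of its change in bond order. Over the pair, on average the two forming and breaking bonds stand at 43% of their change in bond order. As to position, the blind forecast that the transition state would be late does not hold: the saddle point is central.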